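The thought that comes at once on seeing `CC[C:8]#[N+:2][O-:7].CS[C:9](C)=[CH2:1]>>CC[C:8]1=[N:2][O:7][CH2:1][C@@:9]1(C)SC` is of which ends of the two molecules meet. The step drawn here, read from left to right, is a 1,3-dipolar cycloaddition of a nitrile oxide to an alkene. Partner A is `CC[C:8]#[N+:2][O-:7]`, which bears N2, O7 and C8, and partner B is `[CH2:1]=[C:9](C)SC`, which bears C1 and C9. In the first molecule C8 carries an ethyl group and is triply bonded to N2, with the positive formal charge on N2 and the negative one on O7. In the second, C9 carries a methyl group and a methylthio group, while C1 is a bare methylene end. C8-C9 forms and O7-C1 forms, and C9-C1 drops to a single bond. The ring of the product holds five atoms: C8, N2, O7, C1 and C9. In that ring C8 and N2 are joined by a double bond, and C9 is a fully substituted carbon.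

The forecaster reasoned that this orientation would be an awkward one. C8, with its ethyl group, would have to approach a carbon bearing two substituents. The methylthio group was expected to raise the highest occupied orbital of the alkene and to concentrate that orbital on C1. Such a polarisation should pull C8 toward C1, so joining C8 to C9 would work against it. The forecaster concluded that the barrier should stand above that of the opposite orientation. For the geometry, the forecaster mistook C9 for an electron-rich carbon, though the electron-rich end of this alkene is C1, and so expected C8-C9 to be the shorter of the two partial bonds. O7-C1 should trail it at the saddle point. The forecaster judged that the raised barrier should place the transition state at the centre of the path.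

Now the calculation. Here the level is ωB97M-V/def2-TZVP//B3LYP-D3(BJ)/def2-SVP in the gas phase, energies are told in enthalpy and a barrier is measured from the complex of the two partners, save where something else is named. Along the reaction coordinate, the path runs in one stage.

What do the two molecules offer each other? Partner A has the HOMO of partner A at -6.8 eV at B3LYP-D3(BJ)/def2-SVP and the LUMO of partner A at 0.6 eV at B3LYP-D3(BJ)/def2-SVP. Partner B has the HOMO of partner B at -5.8 eV at B3LYP-D3(BJ)/def2-SVP and the LUMO of partner B at 0.4 eV at B3LYP-D3(BJ)/def2-SVP. Across the pair, the gap from the HOMO of partner B to the LUMO of partner A at B3LYP-D3(BJ)/def2-SVP, 6.3 eV, is smaller than the gap from the HOMO of partner A to the LUMO of partner B at B3LYP-D3(BJ)/def2-SVP, 7.2 eV.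

What does the approach cost each molecule? The electronic distortion energy of partner A at B3LYP-D3(BJ)/def2-SVP in the gas phase, 21.8 kcal/mol, is larger than that of partner B, 8.5 kcal/mol. The 21.8 kcal/mol of electronic energy to distort partner A, the 8.5 kcal/mol of electronic energy to distort partner B and the electronic interaction energy of -17.7 kcal/mol between them add up to the barrier of 12.6 kcal/mol in electronic energy above the separated molecules at B3LYP-D3(BJ)/def2-SVP in the gas phase.

For the step itself the calculation gives a barrier of 22.5 kcal/mol at ωB97M-V/def2-TZVP//B3LYP-D3(BJ)/def2-SVP in the gas phase, in enthalpy, above the complex of the two partners. The blind forecast of 15.5 kcal/mol for the barrier in enthalpy above the complex of the two partners at ωB97M-V/def2-TZVP//B3LYP-D3(BJ)/def2-SVP in the gas phase was 7.0 kcal/mol too low. Over the whole step there is a reaction energy of -39.8 kcal/mol at ωB97M-V/def2-TZVP//B3LYP-D3(BJ)/def2-SVP in the gas phase, in enthalpy, between the minima at the two ends of the path.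

Next come the two new bonds at the saddle point. The optimised structure has C8-C9 at 2.20 Å at the transition state. The forecast of 2.20 Å for C8-C9 was exactly right, which counts as a hit. At the oxygen end the structure shows O7-C1 at 2.24 Å. The forecast of 2.40 Å for O7-C1 was 0.16 Å too long. In the finished ring the path arrives at C8-C9 at 1.52 Å at the product end of the path and O7-C1 at 1.43 Å.

The electrons are the next question. The charges are IAO charges and the bond orders are of Wiberg's kind, in the IAO basis, at B3LYP-D3(BJ)/def2-SVP. Between the two molecules, partner A has taken up 0.04 e of charge at the transition state, and partner B has given up 0.04 e of charge at the transition state. At the oxygen end the path starts with O7 with a charge of -0.40 e at the reactant end of the path and arrives at O7 with a charge of -0.33 e at the transition state. Its carbon counterpart starts as C1 with a charge of -0.34 e at the reactant end of the path and stands at the saddle point as C1 with a charge of -0.26 e at the transition state.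

How far have the bonds come? Among the bonds already present, the saddle point has a bond order of 2.09 for C8-N2, a bond order of 1.57 for C9-C1 and a bond order of 1.37 for N2-O7. For the new bonds, the bond order of C8-C9 at the transition state, 0.31, and that of O7-C1, 0.27, are about the same. C8-C9 has covered 32% of the way to its product bond order at the transition state, and O7-C1 has covered 28% of the way to its product bond order. On average the two forming bonds stand at 30% of their change in bond order. The blind forecast that the transition state would be central does not hold: the saddle point is early.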